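I start with what is drawn. There is one azide, `[N-]=[N+]=Nc1ccc(F)cc1`, and there are two alkenes, `C/C=C/CC#N` and `C/C=C/OC(F)(F)F`. The cyanomethyl member runs as `Fc1ccc([N:7]=[N+:4]=[N-:1])cc1.C/[CH:8]=[CH:3]/CC#N>>C[C@@H:8]1[N:7](c2ccc(F)cc2)[N:4]=[N:1][C@H:3]1CC#N`. The trifluoromethoxy member runs as `Fc1ccc([N:7]=[N+:4]=[N-:1])cc1.C/[CH:8]=[CH:3]/OC(F)(F)F>>C[C@@H:8]1[N:7](c2ccc(F)cc2)[N:4]=[N:1][C@H:3]1OC(F)(F)F`. Two bonds form: N7-C8 and N1-C3. The product holds a ring of five atoms. N7 carries the para-fluorophenyl ring. C8 carries a methyl group in both members. The varied group sits on C3, an atom that receives a new bond. That is the one change, and it stands right on a reacting atom.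

In the cyanomethyl group, the cyano sits one saturated carbon away from the alkene. From the structures one would expect this group to be nearly neutral toward the double bond. The forecaster reasoned that its inductive pull would be diluted through the methylene. That alkene should behave like a plain one with neither end strongly polarized.

In the other member, the oxygen of the trifluoromethoxy group sits directly on C3. The forecaster thought this oxygen would pair modest donation with strong inductive withdrawal. Either way the alkene should become polarized. The forecaster argued that N1 bonding to C3 would run against that polarization. It reasoned that the transition state would gain little from orbital matching. It expected the fluorines to repel the terminal nitrogen N1 on its approach to C3. The forecaster concluded that the cyanomethyl member would have the lower barrier. It guessed a size for the gap as well.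

Unless something else is named, an energy here is an electronic energy at ωB97M-V/def2-TZVP on geometries from B3LYP-D3(BJ)/def2-SVP in the gas phase and a barrier is counted from the separated molecules. The blind forecast that the cyanomethyl member would have the lower barrier holds: the barrier in electronic energy above the separated molecules at ωB97M-V/def2-TZVP//B3LYP-D3(BJ)/def2-SVP in the gas phase for the trifluoromethoxy member, 23.4 kcal/mol, is higher than that for the cyanomethyl member, 19.5 kcal/mol. As for the size of the gap, the blind forecast of 1.5 kcal/mol for the gap by which the cyanomethyl member would lie below the other, both barriers taken in electronic energy above the separated molecules at ωB97M-V/def2-TZVP//B3LYP-D3(BJ)/def2-SVP in the gas phase, came out 2.4 kcal/mol too small. Stated from one member to the other, the barrier in electronic energy above the separated molecules at ωB97M-V/def2-TZVP//B3LYP-D3(BJ)/def2-SVP in the gas phase of the cyanomethyl member lies 3.9 kcal/mol below that of the trifluoromethoxy member.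

I look at each transition state now. The reacting atoms form a ring of five atoms there. The group stands on C3. I ask about N1-C3 now. Bond orders are Wiberg bond orders in the IAO basis, at B3LYP-D3(BJ)/def2-SVP. The two members are about the same in the N1-C3 distance, the share of its change in bond order that N7-C8 has made and the share of its change in bond order that N1-C3 has made, all at the transition state.

I turn to the other forming bond, N7-C8, at the carbon that carries the methyl group. N7-C8 at the transition state of the trifluoromethoxy member, 2.14 Å, is shorter than that bond at the transition state of the cyanomethyl member, 2.18 Å. Inside the cyanomethyl member, N1-C3 at the transition state of the cyanomethyl member, 2.12 Å, is shorter than N7-C8, 2.18 Å. Inside the trifluoromethoxy member, N7-C8 at the transition state of the trifluoromethoxy member, 2.14 Å, and N1-C3, 2.12 Å, are about the same. On the position along the path, the transition state is early in both members.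

Where does the step end? The reaction energy in electronic energy between the separate, relaxed molecules of the two sides at ωB97M-V/def2-TZVP//B3LYP-D3(BJ)/def2-SVP in the gas phase for the trifluoromethoxy member, -30.9 kcal/mol, and that for the cyanomethyl member, -31.6 kcal/mol, are about the same.

I take one more look at the two barriers, on the geometry's own footing. The barrier in electronic energy above the separated molecules at B3LYP-D3(BJ)/def2-SVP in the gas phase for the trifluoromethoxy member, 16.6 kcal/mol, is higher than that for the cyanomethyl member, 13.0 kcal/mol.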